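What barrier does this step face, and what does its transition state look like: `O=[c:3]1[o:5][c:1](-c2ccc(-c3cccc(F)c3)cc2)[n:6][s:4]1>>O=[C:3]=[O:5].Fc1cccc(-c2ccc([C:1]#[N+:6][S-:4])cc2)c1`?

On seeing the structures, the forecaster thought that the five-membered ring would split in two, with its carbonyl-derived part leaving as carbon dioxide. As drawn, from left to right, this step is a loss of carbon dioxide from a 1,3,4-oxathiazol-2-one to a nitrile sulfide.

Let us read the drawing slowly. C1 carries the biaryl group, and from it the ring runs through N6, S4 and C3, which carries the exocyclic oxygen, on to O5 and back to C1. That makes five ring atoms. A fluorine sits on the outer aryl ring. As drawn, two bonds break: C1-O5 and S4-C3. C3 and O5 leave with the exocyclic oxygen as carbon dioxide. C1, N6 and S4 remain as a chain on the aryl group, drawn with a positive charge on N6 and a negative charge on S4.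

Now follow the reasoning that came from those structures alone. The forecaster reasoned that a carbon-oxygen single bond was short and strong and that a carbon-sulfur bond was long and polarizable. The forecaster expected the sulfur-carbon bond to stretch further in absolute terms at the transition state. The forecaster reasoned that the biaryl group would spread the charge on C1 and N6 as the ring opened and would ease the barrier. It reasoned that the energy cost of the nitrile sulfide would pull the other way. The forecaster concluded that forming carbon dioxide would pay back part of that cost. From this balance the forecaster guessed one value for the barrier and expected a central transition state.

Now we can turn to the calculation and take one question at a time. What does the saddle point look like? The calculation locates a transition state with a single imaginary frequency of 409i cm-1. To see what has moved, begin with the intact ring, which has C1-O5 at 1.37 Å at the reactant end of the path and S4-C3 at 1.79 Å.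

Then go to the top of the path, where the optimised structure has C1-O5 at 2.05 Å at the transition state. The forecast of 1.95 Å for C1-O5 is 0.10 Å shorter than the calculated value and counts as a hit. On the sulfur side, the same structure has S4-C3 at 2.20 Å. The forecast of 2.35 Å for S4-C3 is 0.15 Å longer than the calculated value and counts as a hit. The guess that the sulfur-carbon bond would stretch further does not hold, however: S4-C3 remains the longer bond, but C1-O5 has lengthened more.

Lengths are one way of following a breaking bond, and bond orders are another. Bond orders are Wiberg bond orders in the IAO basis and charges are IAO charges, at B3LYP-D3(BJ)/def2-SVP. The bond order of S4-C3 at the transition state, 0.52, is larger than that of C1-O5, 0.27. How far has each bond travelled? C1-O5 has covered 74% of the way to its product bond order at the transition state, and S4-C3 has covered 50% of the way to its product bond order. On average the two breaking bonds stand at 62% of their change in bond order, and the structure has a synchronicity of 0.81 at the transition state. The blind forecast that the transition state would be central does not hold: the transition state is late.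

What about the sequence of events? Along the path the bonds change in one stage. Along the path S4-C3 lags behind C1-O5. The imaginary mode tells the same part of the story in motion: of the stretching of the two breaking bonds in the imaginary mode, C1-O5 makes up 59%.

Look next at the bonds inside the two departing pieces, where the saddle structure has a C1-N6 bond order of 2.22 at the transition state and a C3-O5 bond order of 1.55.

Charges are best read in pairs, each atom at both points of the path. For the ring oxygen, the calculation has -0.30 e on O5 at the reactant end of the path and -0.43 e on O5 at the transition state. For the sulfur, the pair is 0.35 e on S4 at the reactant end of the path and 0.11 e on S4 at the transition state. The carbonyl carbon comes with 0.37 e on C3 at the reactant end of the path and 0.52 e on C3 at the transition state.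

That leaves the energies, the part of your question we have saved for the end. What follows is electronic energy at ωB97M-V/def2-TZVP on geometries from B3LYP-D3(BJ)/def2-SVP in the gas phase wherever nothing else is named, with each barrier counted from the minimum at the reactant end of the path. For the step as a whole, the calculation has a reaction energy in electronic energy between the minima at the two ends of the path at ωB97M-V/def2-TZVP//B3LYP-D3(BJ)/def2-SVP in the gas phase that comes to 17.5 kcal/mol.

What does a surrounding medium do? Going from the gas phase to the SMD (solvation model based on density) continuum model of acetonitrile at B3LYP-D3(BJ)/def2-SVP, in electronic energy, lowers the barrier, counted from the reactant at its lowest located minimum, by 1.6 kcal/mol. Going from the gas phase to the SMD (solvation model based on density) continuum model of toluene at B3LYP-D3(BJ)/def2-SVP, in electronic energy, moves the barrier, counted from the reactant at its lowest located minimum, by 1.0 kcal/mol, which counts as about the same.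

Finally, here is the height of the pass itself. The barrier in electronic energy above the minimum at the reactant end of the path in the gas phase, always with the saddle point and the minima on both sides as optimised at B3LYP-D3(BJ)/def2-SVP, comes to 33.8 kcal/mol at B3LYP-D3(BJ)/def2-SVP, 34.4 kcal/mol at B3LYP/6-31G(d), 38.2 kcal/mol at ωB97X-D/6-311+G(d,p), 40.6 kcal/mol at ωB97X-D/def2-SVP and 41.5 kcal/mol at ωB97M-V/def2-TZVP. The blind forecast of 32.0 kcal/mol for the barrier in electronic energy above the minimum at the reactant end of the path at ωB97M-V/def2-TZVP//B3LYP-D3(BJ)/def2-SVP in the gas phase lies 9.5 kcal/mol under the calculated value.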